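Which number should I quote as the barrier of this step, when one saddle point seems to come with several?

Begin with the bonds, as they appear in `O=[N+]([O-])c1ccc([C:9]#[N+:2][CH2-:5])cc1.N#C[C:1]#[C:4]C#N>>N#C[C:1]1=[C:4](C#N)[CH2:5][N:2]=[C:9]1c1ccc([N+](=O)[O-])cc1`. C9-C1 and C5-C4 are the two bonds that have to form, and no bond breaks. C1-C4 goes from the triple bond drawn in `N#C[C:1]#[C:4]C#N` to the double bond drawn in `N#C[C:4]1=[C:1](C#N)[C:9](c2ccc([N+](=O)[O-])cc2)=[N:2][CH2:5]1`, and N2-C9 also goes from a triple bond to a double bond. In `[CH2-:5][N+:2]#[C:9]c1ccc([N+](=O)[O-])cc1`, C9 carries the nitrophenyl ring, C5 is the methylene end, and N2 stands between them. In the other partner, C1 and C4 each carry a cyano group. The product has a five-membered ring with one nitrogen in it.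

Now let us put your question in pieces, and keep the answers open for a moment. How high does the saddle point stand above the complex of `[CH2-][N+]#Cc1ccc([N+](=O)[O-])cc1` and `N#CC#CC#N`? How far does that figure move when we change the kind of energy? And how far does it move when we keep the geometries and change the method?

We need one convention to start from: energies are given in electronic energy at ωB97M-V/def2-TZVP//B3LYP-D3(BJ)/def2-SVP in the gas phase, unless something else is named, and a barrier is counted from the complex of the two partners. For this step the calculation arrives at a barrier in electronic energy above the complex of the two partners at ωB97M-V/def2-TZVP//B3LYP-D3(BJ)/def2-SVP in the gas phase that comes to 2.4 kcal/mol.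

Now bring in the other terms, one at a time. With the zero-point term you have a barrier in electronic energy with zero-point energy above the complex of the two partners at ωB97M-V/def2-TZVP//B3LYP-D3(BJ)/def2-SVP in the gas phase that comes to 2.6 kcal/mol. Enthalpy is next, with a barrier in enthalpy above the complex of the two partners at ωB97M-V/def2-TZVP//B3LYP-D3(BJ)/def2-SVP in the gas phase that comes to 1.9 kcal/mol.

Free energy comes after that, and its harmonic form comes out as a barrier in free energy (harmonic, 1 atm) above the complex of the two partners at ωB97M-V/def2-TZVP//B3LYP-D3(BJ)/def2-SVP in the gas phase that comes to 4.1 kcal/mol. The free energy of activation is the difference in free energy between the saddle point and the minimum it is reached from. Treating the low modes in the other way gives a barrier in free energy (low modes after Grimme, 1 atm) above the complex of the two partners at ωB97M-V/def2-TZVP//B3LYP-D3(BJ)/def2-SVP in the gas phase that comes to 3.5 kcal/mol. The standard state is the remaining choice, and here stand a barrier in free energy (harmonic, 1 M) above the complex of the two partners at ωB97M-V/def2-TZVP//B3LYP-D3(BJ)/def2-SVP in the gas phase that comes to 4.1 kcal/mol and a barrier in free energy (low modes after Grimme, 1 M) above the complex of the two partners at ωB97M-V/def2-TZVP//B3LYP-D3(BJ)/def2-SVP in the gas phase that comes to 3.5 kcal/mol.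

The method that supplied the geometries has a ladder of its own, so let us climb it too. Going from electronic energy to electronic energy with zero-point energy at B3LYP-D3(BJ)/def2-SVP in the gas phase moves the barrier, counted from the complex of the two partners, by 0.2 kcal/mol, which counts as about the same. Going from electronic energy to enthalpy at B3LYP-D3(BJ)/def2-SVP in the gas phase moves the barrier, counted from the complex of the two partners, by 0.5 kcal/mol, which counts as about the same. Going from electronic energy to free energy (harmonic, 1 atm) at B3LYP-D3(BJ)/def2-SVP in the gas phase raises the barrier, counted from the complex of the two partners, by 1.7 kcal/mol. Going from electronic energy to free energy (low modes after Grimme, 1 atm) at B3LYP-D3(BJ)/def2-SVP in the gas phase raises the barrier, counted from the complex of the two partners, by 1.1 kcal/mol. For the other standard state, going from electronic energy to free energy (harmonic, 1 M) at B3LYP-D3(BJ)/def2-SVP in the gas phase raises the barrier, counted from the complex of the two partners, by 1.7 kcal/mol, and going from electronic energy to free energy (low modes after Grimme, 1 M) at B3LYP-D3(BJ)/def2-SVP in the gas phase raises the barrier, counted from the complex of the two partners, by 1.1 kcal/mol.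

Last, return to the bare electronic energy and change only the method. Keeping the structures of the saddle point and of the minima on both sides as B3LYP-D3(BJ)/def2-SVP gave them, the barrier in electronic energy above the complex of the two partners in the gas phase is 2.3 kcal/mol at B3LYP-D3(BJ)/def2-SVP, 2.8 kcal/mol at B3LYP/6-31G(d), 1.0 kcal/mol at PBE0-D3(BJ)/def2-SVP and 2.4 kcal/mol at ωB97M-V/def2-TZVP. What does each of the other two methods do against the one that made the geometries? Going from B3LYP-D3(BJ)/def2-SVP to B3LYP/6-31G(d)//B3LYP-D3(BJ)/def2-SVP, in electronic energy in the gas phase, moves the barrier, counted from the complex of the two partners, by 0.5 kcal/mol, which counts as about the same. Going from B3LYP-D3(BJ)/def2-SVP to PBE0-D3(BJ)/def2-SVP//B3LYP-D3(BJ)/def2-SVP, in electronic energy in the gas phase, lowers the barrier, counted from the complex of the two partners, by 1.3 kcal/mol.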